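The ring of five atoms in which the bonds change runs through the reaction `C[N-:9][N+:5]#[C:3]C(F)(F)F.CCC[C:1]#[N:2]>>CCC[c:1]1[n:9](C)[n:5][c:3](C(F)(F)F)[n:2]1`. Three of its atoms, N9, N5 and C3, lie in a row in the nitrile imine; the other two, C1 and N2, are the carbon and the nitrogen of the cyano group of butanenitrile. In the nitrile imine, N9 carries the formal negative charge and N5 the formal positive charge, and a triple bond joins N5 to C3. N9 bears a methyl group, C3 bears a trifluoromethyl group, and N5 stands between them with no substituent. In the nitrile, C1 bears a propyl chain and N2 is a terminal atom. Two bonds form: C3-N2 forms between the carbon end of the row and the nitrogen of the cyano group, and N9-C1 forms between the nitrogen end of the row and the carbon of the cyano group. C3-N5 and N2-C1, each triple in the reactants, are double bonds in a Kekulé drawing of the product. The product is a neutral ring of five atoms, three of them nitrogen and two carbon. The formal charges on N9 and N5 are gone.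

We have computed 55 reactions of this reaction's class ourselves and counted them into a card (the numbers of one class's reactions, counted together); as drawn, each of them is a 1,3-dipolar cycloaddition of a nitrile imine to a nitrile; they all pair a nitrile imine with a nitrile whose cyano group stands on a saturated carbon or an aromatic ring, a cyanoformate ester, a carbamoyl cyanide, a sulfonyl cyanide, or an N,N-disubstituted cyanamide. The level is ωB97M-V/def2-TZVP//B3LYP-D3(BJ)/def2-SVP in the gas phase, the energies are electronic, and a barrier counts from the separated molecules. From 2.1 kcal/mol to 8.5 kcal/mol run the middle eight tenths of the card's barriers; the median of all is 5.7 kcal/mol. For a member left out, the estimate by the others' median lies 2.3 kcal/mol from its calculated barrier on the mean; it comes within two kcal/mol for 47% of the members. The other members' median gives this reaction 5.6 kcal/mol. Calculated, this reaction's barrier is 8.5 kcal/mol. Held against the range that eight in ten of the card's barriers fill, this barrier lies at its upper edge, within 0.1 kcal/mol of that end. By 2.9 kcal/mol the estimate is too low: a miss larger than the card's mean error, 2.3 kcal/mol. At the saddle point, for C3-N2 the card's middle eight tenths run from 1.96 Å to 2.38 Å, the card's estimate is 2.11 Å, the calculated length 2.02 Å; for N9-C1 the card's middle eight tenths run from 2.14 Å to 2.70 Å, the card's estimate is 2.34 Å, the calculated length 2.48 Å. Of the two forming bonds, estimate and calculation have the same one as the longer: N9-C1.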